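How high is the barrier of the step `CC[CH:7]=[N+:3]=[N-:2].O=C(C(F)(F)F)[C:4]1=[CH:5]CCC1>>CC[C@@H:7]1[N:3]=[N:2][C@:4]2(C(=O)C(F)(F)F)CCC[C@H:5]12`, and by how much does that number differ from level to level on the same optimised structures?

At the saddle point the reacting atoms form a ring of five atoms: C7, N3, N2, C4 and C5. Two bonds form in that ring, C7-C5 and N2-C4. C7-N3 drops to a single bond, and C5-C4 drops to a single bond as well. In `CC[CH:7]=[N+:3]=[N-:2]`, N3 stands between C7 and N2, and C7 bears the ethyl group. In `O=C([C:4]1=[CH:5]CCC1)C(F)(F)F`, C4 and C5 belong to a ring of five carbons, and C4 also bears the carbonyl group with its trifluoromethyl group.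

As drawn, from left to right, this step is a 1,3-dipolar cycloaddition of a diazo compound to an alkene.

The saddle point and the minima on both sides were optimised at B3LYP-D3(BJ)/def2-SVP in the gas phase, and each other level is a single point on those structures. What barrier does each level give for this saddle point? What reaction energy does each give? By how much does each barrier differ from the one at the geometry's own level?

What follows is electronic energy at B3LYP-D3(BJ)/def2-SVP in the gas phase, with each barrier counted from the separated molecules, wherever nothing else is named. For this saddle point the calculation arrives at a barrier that comes to 2.0 kcal/mol above the separated molecules, in electronic energy at B3LYP-D3(BJ)/def2-SVP in the gas phase. Changing the basis set alone brings a barrier that comes to 1.3 kcal/mol above the separated molecules, in electronic energy at B3LYP-D3(BJ)/6-31G(d)//B3LYP-D3(BJ)/def2-SVP in the gas phase. This saddle point also carries a barrier that comes to 7.7 kcal/mol above the complex of the two partners, in electronic energy at B3LYP-D3(BJ)/6-31G(d)//B3LYP-D3(BJ)/def2-SVP in the gas phase. The depth of the complex is no sharp number here: in a double-zeta basis close partners borrow each other's basis functions, and that lowers both the complex and the transition state by a few kcal/mol against the separated molecules. Three levels remain. The first of them gives a barrier that comes to 3.7 kcal/mol above the separated molecules, in electronic energy at M06-2X/6-31G(d)//B3LYP-D3(BJ)/def2-SVP in the gas phase. The second gives a barrier that comes to 4.4 kcal/mol above the separated molecules, in electronic energy at PBE0-D3(BJ)/def2-TZVP//B3LYP-D3(BJ)/def2-SVP in the gas phase. The third gives a barrier that comes to 5.5 kcal/mol above the separated molecules, in electronic energy at ωB97X-D/6-311+G(d,p)//B3LYP-D3(BJ)/def2-SVP in the gas phase.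

Now the reaction energies, in the same order of levels. The series opens with a -31.3 kcal/mol reaction energy between the separate, relaxed molecules of the two sides, in electronic energy at B3LYP-D3(BJ)/def2-SVP in the gas phase. Next stands a -33.5 kcal/mol reaction energy between the separate, relaxed molecules of the two sides, in electronic energy at B3LYP-D3(BJ)/6-31G(d)//B3LYP-D3(BJ)/def2-SVP in the gas phase. Then comes a -40.2 kcal/mol reaction energy between the separate, relaxed molecules of the two sides, in electronic energy at M06-2X/6-31G(d)//B3LYP-D3(BJ)/def2-SVP in the gas phase. The series continues with a -34.8 kcal/mol reaction energy between the separate, relaxed molecules of the two sides, in electronic energy at PBE0-D3(BJ)/def2-TZVP//B3LYP-D3(BJ)/def2-SVP in the gas phase. It ends with a -36.6 kcal/mol reaction energy between the separate, relaxed molecules of the two sides, in electronic energy at ωB97X-D/6-311+G(d,p)//B3LYP-D3(BJ)/def2-SVP in the gas phase.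

Each barrier can now be set beside the one at the geometry's own level. For the change of basis set, in electronic energy in the gas phase, the change from B3LYP-D3(BJ)/def2-SVP to B3LYP-D3(BJ)/6-31G(d)//B3LYP-D3(BJ)/def2-SVP moves the barrier, counted from the separated molecules, by 0.7 kcal/mol: the two values count as about the same. For the next level in the series, in electronic energy in the gas phase, the change from B3LYP-D3(BJ)/def2-SVP to M06-2X/6-31G(d)//B3LYP-D3(BJ)/def2-SVP raises the barrier, counted from the separated molecules, by 1.7 kcal/mol. With the level after it, in electronic energy in the gas phase, the change from B3LYP-D3(BJ)/def2-SVP to PBE0-D3(BJ)/def2-TZVP//B3LYP-D3(BJ)/def2-SVP raises the barrier, counted from the separated molecules, by 2.4 kcal/mol. For the last level of the series, in electronic energy in the gas phase, the change from B3LYP-D3(BJ)/def2-SVP to ωB97X-D/6-311+G(d,p)//B3LYP-D3(BJ)/def2-SVP raises the barrier, counted from the separated molecules, by 3.5 kcal/mol.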